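`C/[N+:4]([CH2-:8])=[CH:2]/[C:1](C)=O.C[CH:7]=[CH2:9]>>C[N:4]1[CH2:8][C@@H:7](C)[CH2:9][C@H:2]1[C:1](C)=O`

`C/[N+:4]([CH2-:8])=[CH:2]/[C:1](C)=O.CO[CH:7]=[CH2:9]>>CO[C@@H:7]1[CH2:8][N:4](C)[C@H:2]([C:1](C)=O)[CH2:9]1`

As drawn, from left to right, either reaction is a 1,3-dipolar cycloaddition of an azomethine ylide to an alkene.

Both the methyl member and the methoxy member start from the same ylide, a chain of three atoms: C8, N4 and C2. N4 carries the formal positive charge and a methyl group. C8 is a methylene end with the formal negative charge. C2 is joined to N4 by a double bond and bears one hydrogen and an acetyl group, whose carbonyl carbon is C1. The partner in each case is an alkene with a methylene end, C9, double-bonded to C7, which bears one hydrogen and one further group. In both reactions two bonds form: C2-C9 and C8-C7. No bond breaks outright. C9-C7 drops to a single bond, and the double bond at N4 becomes a single bond, leaving the nitrogen neutral. The one change between the members is the group on C7: a methyl group in the methyl member, where the alkene is propene, and a methoxy group in the methoxy member, where it is methyl vinyl ether. That group sits directly on a reacting atom, one that takes on a new bond. Each product is a pyrrolidine ring of N4, C8, C7, C9 and C2, with a methyl group on N4 and the acetyl group on C2.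

Every barrier below is an electronic energy in the gas phase; one set of geometries, from B3LYP-D3(BJ)/def2-SVP, serves both levels; the two barriers have the same kind of zero: the separated molecules; at 1.0 kcal/mol or less a gap counts as too close to call.

At M06-2X/def2-TZVP the barrier is 5.8 kcal/mol for the methyl member and 10.0 kcal/mol for the methoxy member: the two lie 4.2 kcal/mol apart, and the methyl member has the lower barrier.

The barriers at ωB97M-V/def2-TZVP are 5.9 kcal/mol for the methyl member and 9.9 kcal/mol for the methoxy member; between the two lies a gap of 4.0 kcal/mol, the methyl member being the lower.

From M06-2X/def2-TZVP to ωB97M-V/def2-TZVP the methyl member's barrier moves by +0.1 kcal/mol and the methoxy member's by -0.1 kcal/mol; with its sign, as the methoxy member's barrier less the methyl member's, the gap reads +4.2 kcal/mol and then +4.0 kcal/mol: a move of 0.2 kcal/mol.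

Over 128 counted pairs, made of 141 reactions of this class, 0.2 kcal/mol is the median size of a barrier's move and 0.2 kcal/mol that of a gap's; eight of ten gaps move by 0.4 kcal/mol or less; among the 89 pairs with a called gap at M06-2X/def2-TZVP the order is the same at ωB97M-V/def2-TZVP for 85, the other way round for none and too close to call for 4; this pair is among those counted.

Turning to a further pair of the class, carry the gap over from M06-2X/def2-TZVP to ωB97M-V/def2-TZVP unchanged and allow 0.4 kcal/mol, which covers eight cases of ten; the barriers themselves move no further in this class: 0.2 kcal/mol in the median against 0.2 kcal/mol; these numbers are on the change of level alone, not on how true either level is.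

This pair's own move of the gap, 0.2 kcal/mol, lies within the 0.4 kcal/mol that covers eight cases of ten; the methyl member has the lower barrier at M06-2X/def2-TZVP and at ωB97M-V/def2-TZVP alike: the order holds.

How often such an estimate holds was counted on some computed cases of the class; for further cases it may hold less often.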